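Which bonds have to be made? In `O=C(c1cccc([C:5]#[N+:3][S-:2])c1)C(F)(F)F.Br[C:4]#[CH:8]>>O=C(c1cccc(-[c:5]2[n:3][s:2][cH:8][c:4]2Br)c1)C(F)(F)F`, C5-C4 and S2-C8 form, and these two are the new bonds of the step. And what has to be broken? Nothing outright: every atom of the two reactants stays in the product, the bromine on C4, the hydrogen on C8, and the aryl ring with its trifluoroacetyl group on C5. C5-N3 and C4-C8 are drawn as triple bonds on the left, and on the right both stand inside the new ring. On the left, N3 carries a formal plus charge and S2 a formal minus charge; on the right neither does. S2, N3 and C5 form a chain in one molecule, and C4 and C8 are the two alkyne carbons of the other. Joining the ends of that chain to those carbons closes a five-membered ring of C5, N3, S2, C8 and C4.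

As drawn, from left to right, this step is a 1,3-dipolar cycloaddition of a nitrile sulfide to an alkyne.

A sceptic wants to know the level of a barrier before hearing the barrier. The saddle point and the minima on both sides were optimised at B3LYP-D3(BJ)/def2-SVP, and B3LYP-D3(BJ)/def2-TZVP and ωB97X-D/def2-SVP are single points on those geometries. For all that comes, energies are given in electronic energy at B3LYP-D3(BJ)/def2-SVP in the gas phase, unless something else is named, and a barrier is counted from the separated molecules. What does the step to B3LYP-D3(BJ)/def2-TZVP do to the barrier? And what does the step to ωB97X-D/def2-SVP do to it?

For the change of basis set, set against B3LYP-D3(BJ)/def2-SVP, B3LYP-D3(BJ)/def2-TZVP//B3LYP-D3(BJ)/def2-SVP raises the barrier, counted from the separated molecules, by 1.9 kcal/mol, both in electronic energy in the gas phase. For the other single point, with a functional of its own on the basis set of the geometry, set against B3LYP-D3(BJ)/def2-SVP, ωB97X-D/def2-SVP//B3LYP-D3(BJ)/def2-SVP raises the barrier, counted from the separated molecules, by 4.1 kcal/mol, both in electronic energy in the gas phase.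

Those are differences, and the barriers themselves are still to be named. The starting value is a barrier of 6.8 kcal/mol in electronic energy above the separated molecules at B3LYP-D3(BJ)/def2-SVP in the gas phase. With the change of basis set comes a barrier of 8.7 kcal/mol in electronic energy above the separated molecules at B3LYP-D3(BJ)/def2-TZVP//B3LYP-D3(BJ)/def2-SVP in the gas phase. The remaining single point brings a barrier of 10.9 kcal/mol in electronic energy above the separated molecules at ωB97X-D/def2-SVP//B3LYP-D3(BJ)/def2-SVP in the gas phase.

What, then, of the two sides of the drawn equation, taken level by level in the same order? The calculation gives a reaction energy of -85.4 kcal/mol in electronic energy between the separate, relaxed molecules of the two sides at B3LYP-D3(BJ)/def2-SVP in the gas phase. Next stands a reaction energy of -83.5 kcal/mol in electronic energy between the separate, relaxed molecules of the two sides at B3LYP-D3(BJ)/def2-TZVP//B3LYP-D3(BJ)/def2-SVP in the gas phase. The third value is a reaction energy of -91.1 kcal/mol in electronic energy between the separate, relaxed molecules of the two sides at ωB97X-D/def2-SVP//B3LYP-D3(BJ)/def2-SVP in the gas phase.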